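Which bonds have to be made and broken in `Fc1ccc(/[C:7]([CH:3]=[CH2:6])=[CH:1]/[CH:5]=[CH:11]\[CH3:8])cc1>>Fc1ccc([C:7](=[CH:3]/[CH3:6])/[CH:1]=[CH:5]\[CH:11]=[CH2:8])cc1`, and what should I allow for on the barrier of a step like it?

H8-C6 has to be made and H8-C8 has to be broken, and every other change in this step is a change of bond order.

The step drawn here, read from left to right, is a [1,7]-sigmatropic hydrogen shift.

Let us read the reactant atom by atom. It is an open-chain triene carrying a fluorinated aromatic ring. Its seven chain carbons run in the order C6, C3, C7, C1, C5, C11, C8, and double bonds join C6 to C3, C7 to C1, and C5 to C11. At one end stands C6, a methylene end with two hydrogens. At the other end stands C8, a methyl group with three hydrogens, and H8 is one of those three. C3, C1, C5 and C11 each bear one hydrogen. C7 bears no hydrogen; it carries a phenyl ring with a fluorine para to the point of attachment, and none of the bonds of that ring change.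

Now the chain itself. C3-C6 drops to a single bond, C1-C7 drops to a single bond, and C11-C5 drops to a single bond. C7-C3 rises to a double bond, C5-C1 rises to a double bond, and C8-C11 rises to a double bond.

The product is again a triene on the same chain, and its ends have traded roles: C6 is now a methyl group holding the former H8, and C8 is now a methylene end with two hydrogens.

Electronic energies in the gas phase, barriers from the reactant at its lowest located minimum; both levels on geometries from B3LYP-D3(BJ)/def2-SVP.

From M06-2X/def2-TZVP to ωB97M-V/def2-TZVP this step's barrier goes from 26.2 kcal/mol to 27.8 kcal/mol: by +1.6 kcal/mol.

Among the 210 steps of its class computed alike the median move is +1.3 kcal/mol; between +0.7 kcal/mol and +1.8 kcal/mol lie eight of ten: this step lies inside that span.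

Add the class's median to a barrier at M06-2X/def2-TZVP: in eight of ten or more of these steps the sum lay within 0.6 kcal/mol of the barrier at ωB97M-V/def2-TZVP; on a next step of the class allow for as much.

For this step too the sum came within the allowance: 27.5 kcal/mol, 0.3 kcal/mol from its barrier at ωB97M-V/def2-TZVP; without the median added the miss is 1.6 kcal/mol; this step is itself among the 210 steps counted.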